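`[H]/N=[C:2]1/NC[N:9]1/[CH:4]=[N:3]/C`

An imino group with its hydrogen sits on C2 and a methyl group sits on N3 in the step `[H]/N=[C:2]1/NC[N:9]1/[CH:4]=[N:3]/C>>[H]/N=[C:2]1/NC[N:9]=[CH:4][N:3]1C`. The bonds that change in this step: a carbon-nitrogen bond forms, a carbon-nitrogen bond breaks, a carbon-nitrogen single bond becomes a double bond and a carbon-nitrogen double bond becomes a single bond; the members of its class, steps that start from one molecule, drawn from two public data sets and recomputed here, share this pattern. Of a structure only the changing bonds, and which of them have an atom in common, decide on membership; 9 non-hydrogen atoms is the largest member's size. The reactant is built on a four-membered ring of C2, N9, a methylene carbon and a ring nitrogen that bears hydrogen. Both ring nitrogens are bonded to the methylene carbon and to C2, and C2 also holds the imino nitrogen outside the ring by a double bond. N9 carries the side chain of the molecule through C4, a carbon with one hydrogen that is joined by a double bond to N3. In the step, the new bond N3-C2 forms and C2-N9 breaks. C4-N9 rises to a double bond, and N3-C4 drops to a single bond. At the saddle point the reacting atoms C2, N3, C4 and N9 form a ring of four atoms. The product contains a new six-membered ring: N3 now bears C2, C4 and the methyl group by single bonds, and N9 is an imine nitrogen, double-bonded to C4 and single-bonded to the methylene carbon. Geometries from B3LYP-D3(BJ)/def2-SVP; on them electronic energies in the gas phase, barriers from the minimum at the reactant end of the path. This step's barrier is 53.0 kcal/mol at B3LYP-D3(BJ)/def2-SVP and 55.7 kcal/mol at ωB97M-V/def2-TZVP: it moves by +2.7 kcal/mol. Among the 83 steps of its class computed alike the median move is -0.6 kcal/mol; between -2.2 kcal/mol and +4.5 kcal/mol lie eight of ten: this step lies inside that span. The allowance, 5.1 kcal/mol, is larger than the class's median move, -0.6 kcal/mol: on a next step of this class computed alike expect the barrier at ωB97M-V/def2-TZVP within 5.1 kcal/mol of the barrier at B3LYP-D3(BJ)/def2-SVP with the median added, as in eight of ten or more of these steps; on a single step the median may bring the sum nearer or take it further off. 2.7 kcal/mol is this step's miss with nothing added, 3.3 kcal/mol its miss with the median added (53.0 kcal/mol gives 52.4 kcal/mol, against 55.7 kcal/mol at ωB97M-V/def2-TZVP); the second is within the allowance; on this step the median added makes the miss larger, not smaller. The 83 steps counted include this step.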